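Two bonds change in `n1cn(Cc2ccccc2)c2c1n(c[n:2]/c2=N\[H])C.[Br:7][CH2:8]C=C>>c1cc(Cn2c3c(n(c[n+:2]([CH2:8]C=C)/c3=N\[H])C)nc2)ccc1.[Br-:7]`: N2-C8 forms and C8-Br7 breaks. The step is an SN2 attack on an alkyl halide by a pyridine-type nitrogen. N2 is a nitrogen of the six-membered ring of the substrate, and it bears no substituent there. C8 is the methylene carbon of the allyl bromide, joined to bromine and to the vinyl group. In the product N2 carries the allyl group and a formal positive charge, and the bromine stands alone as bromide. Two neutral reactants give a cation and an anion. How high is the barrier of this step? Which kind of energy does a quoted number use, and from which zero is it counted?

Throughout, the zero is the separate molecules, in gas-phase electronic energy, save where noted. Both geometries and energies come from OrbMol v2, a neural network potential. The first number for the step is a 26.4 kcal/mol barrier above the isolated molecules, in electronic energy. How far does that number move when vibrational terms enter? The treatment of low modes after Grimme places the entropy of each vibration between that of a harmonic oscillator and that of a free rotor, the softer the vibration the closer to the rotor, while zero-point energy and enthalpy stay harmonic. The same saddle point then presents a 40.4 kcal/mol barrier above the separated molecules, in free energy (298 K, 1 atm, low modes treated after Grimme). Set side by side, on the scale of free energy, the barrier counted from the separated molecules lies 14.0 kcal/mol higher than in electronic energy. The path was followed from one starting conformer.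

The other choice is the zero. Two partners offer two zeros: the molecules apart, and the minimum that the substrate and the allyl bromide form as a pair. On the second zero the same saddle point gives a 30.2 kcal/mol barrier above the partners' complex, in electronic energy. From the complex of the two partners the electronic barrier is 3.8 kcal/mol higher than from the separated molecules. In the other kind of energy the same zero gives a 32.3 kcal/mol barrier above the complex of the two partners, in free energy. The potential stands in for ωB97M-V in def2-TZVPD.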